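Here is today's step, with its reacting atoms labelled: `CO[B:4](OC)[CH2:6][C:5](c1ccccc1Cl)=[O:1]>>CO[B:4](OC)[O:1][C:5](c1ccccc1Cl)=[CH2:6]`. Start at boron. What does B4 carry on the left? Two methoxy groups, each bonded through its oxygen, and one carbon, C6. Boron thus has three neighbours, and two of them are oxygens. What is C6? It is a methylene carbon: it bears two hydrogens and stands between B4 and C5. Now take C5. It is the carbonyl carbon, double-bonded to O1, and its third neighbour is an aryl group. That group is a six-membered benzene ring with one chlorine on it. Where is the chlorine? On the ring carbon right next to the one bonded to C5, the ortho position. And O1? On the left, its sole partner is C5.

As drawn, from left to right, this step is a 1,3-shift of boron from carbon to oxygen in an alpha-boryl ketone.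

Now you can count what has to change. Which bond forms? B4-O1 is the new bond. Which bond breaks? B4-C6 is lost. Those are the only two bonds that appear or vanish as drawn, one of each. The other two bonds stay in place and change their order: C6-C5 rises to a double bond, and C5-O1 drops to a single bond.

Follow the chain C6, C5, O1 with your finger. It has three atoms, and boron is bonded to one end of it on the left and to the other end on the right. What does the right-hand side look like, then? B4 still carries its two methoxy groups, and its third neighbour is now O1, which gives boron three oxygens. O1 links B4 to C5. C5 still bears the chlorinated aryl group, and C6 has become a terminal methylene, with its two hydrogens, double-bonded to C5.

Does anything enter or leave? No. There is one molecule on each side, built from the same atoms, and neither side is drawn with a formal charge. The methoxy groups and the aryl group stay bonded where they were, and the whole change is confined to B4, O1, C5 and C6.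

How far a bond has come means the share that it has made of its change in Wiberg bond order between the path's two ends; energies are electronic, at B3LYP-D3(BJ)/def2-SVP, in the gas phase, counted from the minimum at the reactant end of the path. The step has a barrier of 26.2 kcal/mol and a reaction energy of -11.2 kcal/mol. At the saddle point B4-O1 measures 1.58 Å (bond order 0.65) and B4-C6 measures 1.89 Å (bond order 0.50). 53%: so far, on the mean, the two forming and breaking bonds have come at the saddle point; over 32 steps of the class, computed alike, the median is 52%, and the middle eight tenths run from 50% to 54%: this step lies at the upper edge of that span, within a point of its end. Cut in two at their median reaction energy, -14.0 kcal/mol, these steps stand so: the more downhill half has its saddle points at a median of 51%, the other half at 52%: within a point of each other: in this class the two halves do not part; this step is of the less downhill half. Three classes, computed alike and ordered by their median reaction energies, each with that median and, behind it, the median of how far the bonds have come at its saddle points: 168 steps of the kind a 1,3-dipolar cycloaddition of a nitrile ylide to an alkene: -61.8 kcal/mol, 23%; this step's own class, 32 steps: -14.0 kcal/mol, 52%; 75 steps of the kind a 1,3-shift of a silyl group from nitrogen to oxygen: +4.7 kcal/mol, 50%. Eight of ten or more of the steps of this step's class keep within 2 points of its median; allow for as much on a next step of the class. At the more reliable ωB97M-V/def2-TZVP the median reaction energy for the 1,3-dipolar cycloaddition of a nitrile ylide to an alkene would be about -70 kcal/mol in place of -61.8 kcal/mol.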